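`C/[N+:7]([CH2-:5])=[CH:9]/C.C/[CH:4]=[CH:3]\OC(F)(F)F`

A student asks: what happens to the barrier of this cycloaddition when the group on C3 is changed from trifluoromethoxy to cyanomethyl?

Begin with the drawing. The trifluoromethoxy member is `C/[N+:7]([CH2-:5])=[CH:9]/C.C/[CH:4]=[CH:3]\OC(F)(F)F>>C[N:7]1[CH2:5][C@H:3](OC(F)(F)F)[C@H:4](C)[C@H:9]1C`. The cyanomethyl member has the same dipole and takes the alkene `C/[CH:4]=[CH:3]\CC#N`. In the dipole, C5 is a bare methylene end, C9 is the end that carries a methyl group, and N7 stands between them with a methyl group of its own. On the alkene, C4 carries a methyl group and C3 carries the group that varies. Two bonds form, C9-C4 and C5-C3, and a ring of five atoms closes. So the change sits on C3, an atom that gains a bond, and C4 is its neighbour. In one member an oxygen stands directly on C3. In the other, a methylene stands there and holds the cyano group.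

From these structures one would expect C5 to act as the nucleophilic end of the dipole and to attack C3. The forecaster reasoned that the cyano group would pull electron density through the methylene and make C3 a somewhat better acceptor. It thought, probably wrongly, that the oxygen would still donate some lone-pair density onto C3; in an enol ether that density goes mainly to the far carbon, here C4. The forecaster mistakenly judged that this donation would be the wrong polarity for the forming C5-C3 bond, when in fact it leaves C3 the more electrophilic alkene carbon. Those lone pairs should also repel the approaching dipole. The forecaster concluded that the cyanomethyl member would have the lower barrier and would lie below the other by a stated gap.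

For the energies, what follows is electronic energy at ωB97M-V/def2-TZVP on geometries from B3LYP-D3(BJ)/def2-SVP in the gas phase, with each barrier counted from the separated molecules, wherever nothing else is named. The blind forecast that the cyanomethyl member would have the lower barrier holds: the barrier in electronic energy above the separated molecules at ωB97M-V/def2-TZVP//B3LYP-D3(BJ)/def2-SVP in the gas phase for the cyanomethyl member, 1.3 kcal/mol, is lower than that for the trifluoromethoxy member, 3.1 kcal/mol. On the size of the gap, the blind forecast of 1.5 kcal/mol for the gap by which the cyanomethyl member would lie below the other, both barriers taken in electronic energy above the separated molecules at ωB97M-V/def2-TZVP//B3LYP-D3(BJ)/def2-SVP in the gas phase, came out 0.3 kcal/mol too small, which counts as a hit. In the calculation, the barrier in electronic energy above the separated molecules at ωB97M-V/def2-TZVP//B3LYP-D3(BJ)/def2-SVP in the gas phase of the cyanomethyl member lies 1.8 kcal/mol below that of the trifluoromethoxy member. At the geometry's own level, the barrier in electronic energy above the separated molecules at B3LYP-D3(BJ)/def2-SVP in the gas phase for the cyanomethyl member, -3.0 kcal/mol, is lower than that for the trifluoromethoxy member, -0.5 kcal/mol.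

Now look at each transition state, starting at the carbon that carries the changed group. For the new bond C5-C3, C5-C3 at the transition state of the cyanomethyl member, 2.50 Å, is longer than that bond at the transition state of the trifluoromethoxy member, 2.43 Å. Then comes its neighbour, the new bond C9-C4, where C9-C4 at the transition state of the trifluoromethoxy member, 2.42 Å, is longer than that bond at the transition state of the cyanomethyl member, 2.37 Å. Inside each member the two distances can be set side by side. C9-C4 at the transition state of the trifluoromethoxy member, 2.42 Å, and C5-C3, 2.43 Å, are about the same. In the other member, C5-C3 at the transition state of the cyanomethyl member, 2.50 Å, is longer than C9-C4, 2.37 Å.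

How far each bond has come needs a measure: by bond order is meant the Wiberg bond order in the IAO basis, at B3LYP-D3(BJ)/def2-SVP. On that measure, at the transition state of the trifluoromethoxy member, C9-C4 and C5-C3 are about equally far along. Likewise, C9-C4 and C5-C3 are about equally far along at the transition state of the cyanomethyl member. Across the pair, the two members are about the same in the share of its change in bond order that C9-C4 has made and the share of its change in bond order that C5-C3 has made, all at the transition state. On the position along the path, the transition state is early in both members. At the end of the step, with the ring closed, the reaction energy in electronic energy between the separate, relaxed molecules of the two sides at ωB97M-V/def2-TZVP//B3LYP-D3(BJ)/def2-SVP in the gas phase for the trifluoromethoxy member, -72.8 kcal/mol, and that for the cyanomethyl member, -72.5 kcal/mol, are about the same.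

Does the C5-C3 distance at the transition state go along with the barrier here?

In this pair the lower barrier in electronic energy above the separated molecules at ωB97M-V/def2-TZVP//B3LYP-D3(BJ)/def2-SVP in the gas phase goes with the longer C5-C3 distance at the transition state.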